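Which bonds have to be made and broken in `FC(F)(F)O[C:10]1=[C:8](Cl)[C:9](=[O:6])[C:7](=[O:2])[O:5]1>>[O+:2]#[C-:7].FC(F)(F)O[C:10](=[O:5])[C:8](Cl)=[C:9]=[O:6]`? Two bonds break, O5-C7 and C7-C9, and no new pair of atoms is joined. Every other change is a change of bond order between atoms that are already neighbours.

What does the reactant look like as drawn? `[O:2]=[C:7]1[O:5][C:10](OC(F)(F)F)=[C:8](Cl)[C:9]1=[O:6]` is a five-membered ring of O5, C7, C9, C8 and C10. C7 and C9 are bonded to each other, and each carries a carbonyl oxygen outside the ring, O2 on C7 and O6 on C9. C8 bears the chlorine, C10 bears the trifluoromethoxy group, and C8 and C10 share the one carbon-carbon double bond of the ring.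

What leaves the ring? Once O5-C7 and C7-C9 are broken, O2 is the one neighbour of C7. This pair departs as carbon monoxide, `[C-:7]#[O+:2]`, drawn with a triple bond, a formal negative charge on C7 and a formal positive charge on O2.

What becomes of the remaining atoms? The ring is now an open chain, and O5 is bonded to C10 alone. O5-C10 rises to a double bond, the carbonyl of an ester group. C8-C10 drops to a single bond, and C9-C8 rises to a double bond. C9 then holds two double bonds, one to C8 and one to O6, the arrangement of a ketene, `[O:6]=[C:9]=[C:8](Cl)[C:10](=[O:5])OC(F)(F)F`. C9-O6 is drawn as a double bond on both sides of the arrow.

How high is the barrier to this loss of carbon monoxide?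

Each number in a solvent rests on single points at the gas-phase geometries, in electronic energy at B3LYP-D3(BJ)/def2-SVP, and is set against the gas phase; the barrier is counted from the minimum at the reactant end of the path; up to 0.5 kcal/mol counts as about the same. The calculation gives this step a barrier of 17.9 kcal/mol in the gas phase.

In the conductor-like model acetonitrile raises the barrier by 1.8 kcal/mol and toluene raises it by 1.0 kcal/mol. In SMD acetonitrile raises the barrier by 2.6 kcal/mol and toluene raises it by 1.6 kcal/mol. For acetonitrile SMD leaves the barrier 0.8 kcal/mol above the conductor-like model's, the larger of the two gaps between the models.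

Which atoms carry the change in this step?

By charge is meant the IAO charge. The labelled atoms are O5, C7, C9, C8 and C10 of the reactant's ring with the carbonyl oxygens O2 and O6: at them O5-C7 and C7-C9 break, O5-C10 and C9-C8 rise to double bonds, C8-C10 drops to a single bond, C7-O2 becomes the triple bond of carbon monoxide, and C9-O6 is drawn double throughout. The labelled atoms bear about as much charge, whatever its sign, at the transition state as at the reactant end of the path. Take 100 steps computed alike whose labelled atoms bear about as much charge, signs aside, at the transition state: acetonitrile in the conductor-like model lowers the barrier in 48 of them, leaves it about the same in 35 and raises it in 17; this step is among the 17 with the higher barrier; in SMD acetonitrile raises this step's barrier.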